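What does the step `CC(=O)[C:6](/[CH:4]=[N:5]/C)=[N+:3]=[N-:1]>>CC(=O)[c:6]1[cH:4][n:5](C)[n:1][n:3]1` do to its bonds, and how high is its barrier? C6 carries the acetyl group and the diazo group, whose inner nitrogen N3 bears a formal positive charge and whose terminal nitrogen N1 bears a formal negative charge. Next to C6 stands C4, which has one hydrogen and is double-bonded to N5, and N5 carries the methyl group. The step drawn here, read from left to right, is a ring closure of an alpha-diazoimine to a 1,2,3-triazole. The chain of the reactant runs from N5 through C4, C6 and N3 to N1. The new bond N5-N1 joins its two ends. N5-C4 and C6-N3 drop to single bonds, and C4-C6 rises to a double bond. The product `CC(=O)[c:6]1[cH:4][n:5](C)[n:1][n:3]1` is a neutral five-membered ring of two carbons and three nitrogens, in which N5 now bears N1 beside C4 and its methyl group. Gas phase, electronic energies, barriers from the reactant at its lowest located minimum; the geometries come from B3LYP-D3(BJ)/def2-SVP. From B3LYP-D3(BJ)/def2-SVP to B3LYP-D3(BJ)/def2-TZVP this step's barrier goes from 6.5 kcal/mol to 7.6 kcal/mol: by +1.1 kcal/mol. The class's own record, 80 steps computed alike: a median move of +1.0 kcal/mol, eight of ten from +0.5 kcal/mol to +1.3 kcal/mol: this step lies inside that span. An estimate for a next step of the class computed alike: its barrier at B3LYP-D3(BJ)/def2-SVP and the class's median on top, 0.5 kcal/mol either way, for the barrier at B3LYP-D3(BJ)/def2-TZVP; eight of ten or more of the counted steps bear that out. Left as it stands, this step's 6.5 kcal/mol at B3LYP-D3(BJ)/def2-SVP lies 1.1 kcal/mol from its barrier at B3LYP-D3(BJ)/def2-TZVP; the sum with the median, 7.5 kcal/mol, is 0.1 kcal/mol off, within the allowance. The 80 steps counted include this step.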